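Which bonds change when this trifluoromethyl ketone rearranges, and how high is its barrier?

Let us begin with the drawing: `C/[CH:1]=[CH:2]/[CH2:8][CH2:7]/[CH:6]=[CH:5]/C(=O)C(F)(F)F>>C[C@@H:1]([CH:2]=[CH2:8])[C@@H:5](C(=O)C(F)(F)F)[CH:6]=[CH2:7]`. On the left, read along the chain. C1 carries a methyl group and is double-bonded to C2. C2 is joined to the methylene carbon C8, C8 to the methylene carbon C7, and C7 to C6. C6 is double-bonded to C5, and C5 carries a carbonyl group whose other neighbour is the trifluoromethyl group. So the chain holds two carbon-carbon double bonds with two methylene groups between them.

Now take the right side. C1 keeps its methyl group and C5 keeps its carbonyl group, and these two carbons are now bonded to each other. C1 also bears C2, which is double-bonded to C8. C5 also bears C6, which is double-bonded to C7. Each of C1 and C5 has four different substituents, so the product as drawn has two stereocentres.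

Reading the two sides against each other gives the changes. C1-C5 forms, and it joins the two ends of the chain. C8-C7 breaks, and that is the single bond between the methylene groups. C2-C8 rises to a double bond. C7-C6 rises to a double bond. C1-C2 drops to a single bond. C6-C5 drops to a single bond. All of this belongs to the same step, with one saddle point on the path. In the optimised saddle point, the reacting atoms form a ring of six atoms, a chair, with the carbonyl group on C5 s-trans to the reacting C6-C5 double bond.

Now for the height of the barrier. No structure was relaxed in a solvent: each number there rests on single points at the gas-phase geometries and is set against the gas phase; energies are electronic, at B3LYP-D3(BJ)/def2-SVP, the barrier counted from the minimum at the reactant end of the path; 0.5 kcal/mol or less counts as about the same. The calculation gives this step a barrier of 31.2 kcal/mol in the gas phase. For acetonitrile, the conductor-like model lowers the barrier by 0.2 kcal/mol; SMD raises it by 1.0 kcal/mol: the first counts as about the same as in the gas phase. For toluene, the conductor-like model lowers the barrier by 0.1 kcal/mol; SMD raises it by 1.3 kcal/mol: the first counts as about the same as in the gas phase. In the conductor-like model the barrier comes out about the same in acetonitrile and in toluene: 0.1 kcal/mol apart. The methyl carbon on C1 and the carbonyl carbon on C5 lie outside the reacting atoms. Charges are IAO charges. The labelled atoms are the six chain carbons as drawn: C1 and C2 of the double bond with the methyl group, C8 and C7 of the methylene groups, and C6 and C5 of the double bond with the carbonyl group; at them C1-C5 forms, C8-C7 breaks, C2-C8 rises to a double bond, C7-C6 rises to a double bond, C1-C2 drops to a single bond and C6-C5 drops to a single bond. Signs aside, the labelled atoms bear about as much charge at the transition state as at the reactant end of the path. Take 100 steps computed alike whose labelled atoms bear about as much charge, signs aside, at the transition state: acetonitrile in the conductor-like model lowers the barrier in 51 of them, leaves it about the same in 33 and raises it in 16; this step is among the 33 with about the same barrier; in SMD acetonitrile raises this step's barrier. For steps of this kind the more reliable ωB97M-V/def2-TZVP puts the gas-phase barrier about 7 kcal/mol higher than B3LYP-D3(BJ)/def2-SVP does, which would make it about 38 kcal/mol for this step.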